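The forecaster could see the two drawn structures, the list of bonds that change, the method and the medium; no energy, length or bond order of the calculation was available to it. The reactant is `C[C:2]([C:8](=[O:9])[OH:4])=[C:5](O)O`, and the product is `C[C:2](=[C:8]=[O:9])[C:5](O)(O)[OH:4]`. Read from the drawings, C2 carries a methyl group and stands between two carbons. On one side is C8, the carbon of a carboxylic acid group with its carbonyl oxygen O9 and its hydroxyl oxygen O4. On the other side is C5, which bears two hydroxyl groups and is joined to C2 by a double bond. In the step the hydroxyl group of O4 changes its carbon. C8-O4 breaks. C5-O4 forms. C5-C2 drops to a single bond. C8-C2 rises to a double bond. No bond to hydrogen changes. C5 ends with three hydroxyl groups, and C8 ends doubly bonded both to C2 and to O9. The reacting atoms O4, C8, C2 and C5 form a ring of four atoms at the transition state.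

From these structures the forecaster reasoned toward a barrier. It reasoned that a hydroxyl group passing over a frame of three carbons through a ring of four atoms would be costly in itself. The forecaster judged that trading the conjugated acid for the cumulated double bonds at C8 and a saturated C5 should cost energy as well. The two hydroxyl groups on C5 were expected to ease the attack of O4 somewhat, but the forecaster held that this could not make up for the rest. A high barrier was therefore expected.

The same argument gave the look of the saddle point. The forecaster argued that a step ending above its start should pass a transition state close to the product in character. The new bond of O4 to C5 should then be advanced, and the old bond to C8 should be considerably stretched. The forecaster pictured O4 bridging two carbons that lie some distance apart, so that both partial bonds would be long. It expected the forming bond to be the shorter of the two.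

The geometry comes next. At the start, the calculation gives C8-O4 at 1.39 Å at the reactant end of the path. At the saddle point it gives C5-O4 at 1.91 Å and C8-O4 at 1.62 Å at the transition state. The finished bond serves as reference for the first of these: the calculation gives C5-O4 at 1.39 Å at the product end of the path.

How far the two bonds have changed is a question of bond order; by bond order is meant the Wiberg bond order in the IAO basis, by charge the IAO charge, at B3LYP-D3(BJ)/def2-SVP. The calculation gives a bond order of 0.39 for C5-O4 at the transition state and a bond order of 0.62 for C8-O4. On the scale from reactant to product, C5-O4 has covered 39% of the way to its product bond order, and C8-O4 has covered 37% of the way to its product bond order. The carbon frame shows a bond order of 1.04 for C5-C2 and a bond order of 1.41 for C8-C2. As for the course of the path, the path runs in one stage.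

What remains is the height of the saddle point. On the convention: energies are given in electronic energy at ωB97M-V/def2-TZVP//B3LYP-D3(BJ)/def2-SVP in the gas phase, unless something else is named, and a barrier is counted from the minimum at the reactant end of the path. The calculation gives a 54.5 kcal/mol barrier in electronic energy above the minimum at the reactant end of the path at ωB97M-V/def2-TZVP//B3LYP-D3(BJ)/def2-SVP in the gas phase. For the step as a whole it gives a reaction energy of 26.6 kcal/mol in electronic energy between the minima at the two ends of the path at ωB97M-V/def2-TZVP//B3LYP-D3(BJ)/def2-SVP in the gas phase.

The verdicts can now be taken item by item. On the energy, the blind forecast of 48.0 kcal/mol for the barrier in electronic energy above the minimum at the reactant end of the path at ωB97M-V/def2-TZVP//B3LYP-D3(BJ)/def2-SVP in the gas phase came out 6.5 kcal/mol too low. On the bond being made, the blind forecast of 1.80 Å for C5-O4 at the transition state came out 0.11 Å too short, which counts as a hit. On the bond being given up, the forecast of 1.95 Å for C8-O4 came out 0.33 Å too long. On the position of the saddle point along the path, the blind forecast that the transition state would be late does not hold: the saddle point is early.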